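`[H]/N=C\[C@H:1]1[C-:2](C)[N+:9]1=[CH2:5]`

A methyl group sits on C2, and a hydrogen and an imine carbon sit on C1, in the step `[H]/N=C\[C@H:1]1[C-:2](C)[N+:9]1=[CH2:5]>>[H]/N=C\[CH:1]=[C:2](/C)[N:9]=[CH2:5]`. In this step, as in every member of its class, a carbon-nitrogen bond breaks and a carbon-carbon single bond becomes a double bond; the members are steps that start from one molecule, all from a public data set and recomputed here. Of a structure only the changing bonds, and which of them have an atom in common, decide on membership; 10 non-hydrogen atoms is the largest member's size.

What is the reactant? C1, C2 and N9 are joined in a ring of three atoms. Outside that ring, N9 carries a double bond to C5, a methylene end, and N9 bears the formal positive charge. C2 bears the formal negative charge and has three neighbours as drawn: C1, N9 and the methyl carbon. The two charges stand on adjacent ring atoms, and the molecule as a whole is neutral. The imine nitrogen on the side chain carries a hydrogen.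

Which bonds change? C1-N9 breaks, and the ring opens at that bond. C2-C1 rises to a double bond.

What is new in the product? It is an open chain with no formal charges. N9 now has two neighbours, C2 and C5. C1 now bears its hydrogen and the imine carbon on the new double bond, and C2 bears the methyl group and N9 on the same double bond. Three double bonds now stand along one chain, each separated from the next by one single bond.

Counted from the minimum at the reactant end of the path: electronic energies, gas phase, geometries from B3LYP-D3(BJ)/def2-SVP throughout. Between B3LYP-D3(BJ)/def2-SVP and ωB97M-V/def2-TZVP this step's barrier moves by +0.8 kcal/mol: from 8.5 kcal/mol to 9.3 kcal/mol. The 87 steps of its class computed alike show +2.2 kcal/mol in the median for that change, eight of ten between +0.6 kcal/mol and +4.3 kcal/mol: this step lies inside that span. What carries over to a next step computed alike is the barrier at B3LYP-D3(BJ)/def2-SVP plus the class's median, with an allowance of 2.1 kcal/mol, as an estimate of the barrier at ωB97M-V/def2-TZVP: eight of ten or more of the counted steps lay inside. 0.8 kcal/mol is this step's miss with nothing added, 1.4 kcal/mol its miss with the median added (8.5 kcal/mol gives 10.7 kcal/mol, against 9.3 kcal/mol at ωB97M-V/def2-TZVP); the second is within the allowance; on this step the median added makes the miss larger, not smaller. This step belongs to the 87 steps counted.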